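`CS[C:3]1=[CH:10][C@@H:11]2[C:8](c3ccccc3)=[CH:9][C@H:2]1[C:7](=O)[O:1]2`

Look first at what sits where in the drawing. C2 and C11 are the two ring carbons that carry the bridge: C2 is bonded to the carbonyl carbon C7, C11 is bonded to the oxygen O1, and O1 and C7 are bonded to each other. Beside C2 stands C3, which carries the methylthio group and is double-bonded to C10. Beside C11 stands C8, which carries the phenyl group and is double-bonded to C9. Your step runs `CS[C:3]1=[CH:10][C@@H:11]2[C:8](c3ccccc3)=[CH:9][C@H:2]1[C:7](=O)[O:1]2>>O=[C:7]=[O:1].CS[c:3]1[cH:2][cH:9][c:8](-c2ccccc2)[cH:11][cH:10]1`. As drawn, from left to right, this step is a retro-Diels-Alder loss of carbon dioxide from the bicyclic adduct of a 2-pyrone and an alkyne. You can read the bond changes off the two sides: C2-C7 and C11-O1 break. The bridge leaves as carbon dioxide, and what remains is a six-membered benzene ring with its methylthio and phenyl groups para to each other.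

What should you expect from these structures? The forecaster expected a single transition state, with both bonds breaking in the same event but unevenly. The forecaster reasoned that C11-O1 would be the weaker bond and would run ahead. It argued that the developing double bond at C7 and the neighbouring C8 should assist that cleavage. C2-C7 was expected to break later, helped by the methylthio group on C3. The forecaster also expected a strongly exothermic step, with a benzene ring gained and a very stable small molecule released. Such a driving force should pull the transition state toward the reactant side. The forecaster judged that both bridge bonds would still need substantial stretching, and it concluded that the transition state would be central. For the barrier the forecaster assumed the cost of partly breaking two sigma bonds, and it reasoned that the methylthio and phenyl groups would each lower that cost somewhat.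

Now follow the path from the reactant end. The level is B3LYP-D3(BJ)/def2-SVP in the gas phase and the energies are given in electronic energy, unless something else is named; a barrier is counted from the minimum at the reactant end of the path. The charges are IAO charges and the bond orders are of Wiberg's kind, in the IAO basis.

How many stages does the path have? The blind forecast that the path would run in one stage holds: the path has a single stage.

Where does the transition state lie? The transition state comes at 33% of the stretch of the path in which the bonds change. Keep your eye on C2-C7 and C11-O1 at that point: 33% into the stretch of the path in which the bonds change, the electronic energy at B3LYP-D3(BJ)/def2-SVP in the gas phase stands at 12.4 kcal/mol above the minimum at the reactant end of the path; C2-C7 is 1.69 Å long (bond order 0.72), C11-O1 is 1.94 Å long (0.45).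

How high is the climb? The calculation gives a barrier in electronic energy above the minimum at the reactant end of the path at ωB97M-V/def2-TZVP//B3LYP-D3(BJ)/def2-SVP in the gas phase that comes to 17.3 kcal/mol. The path itself has a barrier in electronic energy above the minimum at the reactant end of the path at B3LYP-D3(BJ)/def2-SVP in the gas phase that comes to 12.4 kcal/mol. The blind forecast of 27.0 kcal/mol for the barrier in electronic energy above the minimum at the reactant end of the path at B3LYP-D3(BJ)/def2-SVP in the gas phase was 14.6 kcal/mol too high.

On the position of the saddle point, the blind forecast that the transition state would be central does not hold: the two breaking bonds have made 35% of their change in bond order at the transition state, on average: by that measure (under 40% early, over 60% late) it is early; where it lies on the way, in per cent of the stretch, is another measure.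

Do C11-O1 and C2-C7 change at once, or one after the other? The blind forecast that C11-O1 would change before C2-C7 along the path holds: along the path C11-O1 changes before C2-C7. C11-O1 is half changed at 34% of the stretch of the path in which the bonds change, and C2-C7 is half changed at 55% of that stretch.

Turn again to C2-C7 and C11-O1: 96% into the stretch of the path in which the bonds change, the electronic energy at B3LYP-D3(BJ)/def2-SVP in the gas phase stands at 24.7 kcal/mol below the minimum at the reactant end of the path; C2-C7 is 2.34 Å long (bond order 0.09), C11-O1 is 2.42 Å long (0.02). At 96% of that stretch the path is not yet at its end: the energy there lies 27.4 kcal/mol above the minimum at the product end of the path. The whole step has a reaction energy of -52.1 kcal/mol in electronic energy between the minima at the two ends of the path at B3LYP-D3(BJ)/def2-SVP in the gas phase.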